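Student: What happens to this ring when it loses carbon dioxide, and how high is the barrier on the way?

Tutor: Let us take it slowly, and take the drawing first: `O=[c:7]1[o:5][n:3][c:8](-[c:1]2ccc(Br)nc2)[o:6]1>>O=[C:7]=[O:5].Brc1cc[c:1]([N:3]=[C:8]=[O:6])cn1`. In the five-membered ring, C7 carries the carbonyl oxygen and sits between O5 and O6. C8 carries the bromopyridine ring through C1, and N3 sits between O5 and C8. On the right, C7 holds O5 and its carbonyl oxygen, while C8 stands between N3 and O6 and C1 sits on N3. The step drawn here, read from left to right, is a loss of carbon dioxide from a dioxazolone to an isocyanate (the Lossen type). Three bonds break and one forms: C1-C8, N3-O5 and C7-O6 break, and C1-N3 forms.

From these structures the forecaster expected N3-O5 to be the weakest link and to stretch first. The forecaster reasoned that C7-O6 would then go as the carbonyl fragment straightened into carbon dioxide. Only after that should the pyridine ring cross from C8 to N3, with C1-C8 breaking and C1-N3 forming. The forecaster pictured one transition state and two stages along the path: ring fragmentation, then aryl migration past the saddle. It expected that saddle to be central, with the migration still to come. The barrier should suit a ring that would decompose on moderate heating, and the forecaster thought the migration would touch only the descent.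

Now follow the path from the reactant end. What follows is electronic energy at B3LYP-D3(BJ)/def2-SVP in the gas phase wherever nothing else is named, with each barrier counted from the minimum at the reactant end of the path. By bond order is meant the Wiberg bond order in the IAO basis. Watch the atoms around N3: 1% into the stretch of the path in which the bonds change, the electronic energy at B3LYP-D3(BJ)/def2-SVP in the gas phase stands at 10.0 kcal/mol above the minimum at the reactant end of the path; C1-N3 is 2.40 Å long (bond order 0.01), C1-C8 is 1.50 Å long (1.00), N3-O5 is 1.44 Å long (0.96), C7-O6 is 1.52 Å long (0.83).

Where does the transition state lie? The transition state lies at 38% of the stretch of the path in which the bonds change. The blind forecast that the transition state would be central holds: judged by how far the bond changes have come at the transition state, 45% on average (under 40% early, over 60% late), the transition state is central; the per cent of the stretch says where it lies on the way, which is another measure.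

How high is that saddle? The calculation has a 44.2 kcal/mol barrier in electronic energy above the minimum at the reactant end of the path at ωB97M-V/def2-TZVP//B3LYP-D3(BJ)/def2-SVP in the gas phase. Next comes a 41.7 kcal/mol barrier in electronic energy above the minimum at the reactant end of the path at B3LYP-D3(BJ)/def2-SVP in the gas phase. The blind forecast of 32.0 kcal/mol for the barrier in electronic energy above the minimum at the reactant end of the path at B3LYP-D3(BJ)/def2-SVP in the gas phase was 9.7 kcal/mol too low.

Do the bonds change together or one after the other? Along the path C1-N3 lags behind N3-O5. As for the two ring bonds at O5 and O6, the blind forecast that N3-O5 would change before C7-O6 along the path stays open: the calculation does not settle it. The forecast that the path would run in two stages does not hold: along the path the bonds change in one stage.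

Now turn to C1 and its two neighbours N3 and C8: 75% into the stretch of the path in which the bonds change, the electronic energy at B3LYP-D3(BJ)/def2-SVP in the gas phase stands at 11.1 kcal/mol above the minimum at the reactant end of the path; C1-N3 is 1.63 Å long (bond order 0.72), C1-C8 is 1.75 Å long (0.34), N3-O5 is 2.50 Å long (0.01), C7-O6 is 2.52 Å long (0.02). At 75% of that stretch the path is not yet at its end: the energy there lies 58.2 kcal/mol above the minimum at the product end of the path. The calculation finds a reaction energy in electronic energy between the minima at the two ends of the path at B3LYP-D3(BJ)/def2-SVP in the gas phase that comes to -47.1 kcal/mol.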